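`N#C[C@H:3]([CH2:1]C(F)(F)F)[O:4][CH:2]=[O:7]`

The cyano group sits on C3, and C3 also carries the ester oxygen O4. Next to it stands C1, which bears the trifluoromethyl group and the hydrogen H1. O4 is bonded to C2, the formate carbon, and C2 carries the carbonyl oxygen O7. The step as drawn is `N#C[C@H:3]([CH2:1]C(F)(F)F)[O:4][CH:2]=[O:7]>>N#C/[CH:3]=[CH:1]/C(F)(F)F.[O:4]=[CH:2][OH:7]`. As drawn, from left to right, this step is an ester pyrolysis (syn elimination of an acid from a carboxylic or carbonic ester).

What must change, going by the drawing alone? H1-C1 breaks, C3-O4 breaks and H1-O7 forms. C1-C3 rises to a double bond, O4-C2 rises to a double bond and C2-O7 drops to a single bond. The reacting atoms form a ring of six atoms at the transition state.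

The forecaster reasoned that the cyano group on C3 should retard the cleavage of C3-O4. It reasoned that the trifluoromethyl group on C1 should acidify H1 and favor early transfer to O7. The forecaster concluded that H1-C1 would change before C3-O4. The forecaster argued that the cost from the cyano group would offset the help from the trifluoromethyl group, so that the barrier would stay near that of simple formate esters. The forecaster expected a transition state roughly midway along the path. The path should pass in a single stage through one saddle.

Unless something else is named, barriers are counted from the minimum at the reactant end of the path and given in electronic energy, in the gas phase, at B3LYP-D3(BJ)/def2-SVP. Bond orders are Wiberg bond orders in the IAO basis.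

Start with H1: where does it stand between C1 and O7, and what is left of C3-O4? 51% of the way along the stretch of the path in which the bonds change, the electronic energy at B3LYP-D3(BJ)/def2-SVP in the gas phase lies 44.6 kcal/mol above the minimum at the reactant end of the path; H1-O7 measures 1.27 Å (bond order 0.38), H1-C1 measures 1.34 Å (0.46), C3-O4 measures 1.89 Å (0.48).

Where does the transition state lie? The transition state comes at 53% of the stretch of the path in which the bonds change. The blind forecast that the transition state would be central holds: judged by how far the bond changes have come at the transition state, 55% on average (under 40% early, over 60% late), the transition state is central; the per cent of the stretch says where it lies on the way, which is another measure.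

How do H1-C1 and C3-O4 compare in their timing? H1-C1 has made half of its change by 50% of the stretch of the path in which the bonds change, and C3-O4 has made half of its change by 51% of that stretch. Concerning the sequence of those two bonds, the blind forecast that H1-C1 would change before C3-O4 along the path stays open: the calculation does not settle it.

Does the path stop anywhere on the way? The forecast that the path would run in one stage holds: the path runs in one stage.

How high is the saddle? The saddle carries a 49.8 kcal/mol barrier at ωB97M-V/def2-TZVP//B3LYP-D3(BJ)/def2-SVP in the gas phase, in electronic energy, above the minimum at the reactant end of the path. Beside it stands a 44.9 kcal/mol barrier at B3LYP-D3(BJ)/def2-SVP in the gas phase, in electronic energy, above the minimum at the reactant end of the path. The blind forecast of 43.0 kcal/mol for the barrier in electronic energy above the minimum at the reactant end of the path at B3LYP-D3(BJ)/def2-SVP in the gas phase lies 1.9 kcal/mol under the calculated value and counts as a hit.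

What remains of H1-C1 and C3-O4 at the last point of the stretch? 100% of the way along the stretch of the path in which the bonds change, the electronic energy at B3LYP-D3(BJ)/def2-SVP in the gas phase lies 25.8 kcal/mol above the minimum at the reactant end of the path; H1-O7 measures 0.98 Å (bond order 0.78), H1-C1 measures 1.88 Å (0.06), C3-O4 measures 2.23 Å (0.07). The point at 100% of that stretch is not the path's end: its energy stands 18.3 kcal/mol above the minimum at the product end of the path. The calculation gives a reaction energy of 7.5 kcal/mol at B3LYP-D3(BJ)/def2-SVP in the gas phase, in electronic energy, between the minima at the two ends of the path.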